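I start from the drawing: `FC(F)(F)/[CH:5]=[CH:4]/[CH:6]=[CH2:8].N#C[C:7](C#N)=[CH2:9]>>N#C[C:7]1(C#N)[CH2:8][CH:6]=[CH:4][C@H:5](C(F)(F)F)[CH2:9]1`. C5 carries a trifluoromethyl group. C7 carries two cyano groups. C8 and C9 are bare methylene ends. C4 and C6 each hold one hydrogen and link C5 to C8. Two bonds form: C8-C7 and C5-C9. C7-C9 drops to a single bond. C8-C6 drops to a single bond, and so does C4-C5. C6-C4 rises to a double bond. The product is a six-membered ring, with both cyano groups on C7 and the trifluoromethyl group on C5. As drawn, from left to right, this step is a Diels-Alder reaction.

Now the energies. The saddle point and the minima on both sides were optimised at B3LYP-D3(BJ)/def2-SVP. Every other level here is a single point on those structures. What is open? How high is the barrier at each level? What is the reaction energy at each level? How large is each shift against the geometry's own level?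

The setting, unless another is named: electronic energy, B3LYP-D3(BJ)/def2-SVP, the gas phase, with a barrier measured from the separated molecules. I begin with the geometry's own level. The calculation gives a barrier of 8.8 kcal/mol above the separated molecules, in electronic energy at B3LYP-D3(BJ)/def2-SVP in the gas phase. For the step as a whole, I have a reaction energy of -44.5 kcal/mol between the separate, relaxed molecules of the two sides, in electronic energy at B3LYP-D3(BJ)/def2-SVP in the gas phase.

Now I keep the basis set and change the functional. The climb comes out as a barrier of 6.7 kcal/mol above the separated molecules, in electronic energy at PBE0-D3(BJ)/def2-SVP//B3LYP-D3(BJ)/def2-SVP in the gas phase. The step as a whole carries a reaction energy of -54.9 kcal/mol between the separate, relaxed molecules of the two sides, in electronic energy at PBE0-D3(BJ)/def2-SVP//B3LYP-D3(BJ)/def2-SVP in the gas phase. I note the shift: from B3LYP-D3(BJ)/def2-SVP to PBE0-D3(BJ)/def2-SVP//B3LYP-D3(BJ)/def2-SVP the barrier, counted from the separated molecules, falls by 2.1 kcal/mol; both barriers are in electronic energy in the gas phase.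

Next, I take one functional across three basis sets. With the first basis set, I get a barrier of 11.0 kcal/mol above the separated molecules, in electronic energy at M06-2X/6-31G(d)//B3LYP-D3(BJ)/def2-SVP in the gas phase. The step as a whole comes to a reaction energy of -51.6 kcal/mol between the separate, relaxed molecules of the two sides, in electronic energy at M06-2X/6-31G(d)//B3LYP-D3(BJ)/def2-SVP in the gas phase. From B3LYP-D3(BJ)/def2-SVP to M06-2X/6-31G(d)//B3LYP-D3(BJ)/def2-SVP the barrier, counted from the separated molecules, rises by 2.2 kcal/mol; both barriers are in electronic energy in the gas phase.

I move to the second basis set. The climb is now a barrier of 13.2 kcal/mol above the separated molecules, in electronic energy at M06-2X/6-311+G(d,p)//B3LYP-D3(BJ)/def2-SVP in the gas phase. Beside it I write a reaction energy of -47.9 kcal/mol between the separate, relaxed molecules of the two sides, in electronic energy at M06-2X/6-311+G(d,p)//B3LYP-D3(BJ)/def2-SVP in the gas phase. From B3LYP-D3(BJ)/def2-SVP to M06-2X/6-311+G(d,p)//B3LYP-D3(BJ)/def2-SVP the barrier, counted from the separated molecules, rises by 4.4 kcal/mol; both barriers are in electronic energy in the gas phase.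

I move to the third basis set. Here I find a barrier of 15.1 kcal/mol above the separated molecules, in electronic energy at M06-2X/def2-TZVP//B3LYP-D3(BJ)/def2-SVP in the gas phase. Beside it stands a reaction energy of -45.4 kcal/mol between the separate, relaxed molecules of the two sides, in electronic energy at M06-2X/def2-TZVP//B3LYP-D3(BJ)/def2-SVP in the gas phase. From B3LYP-D3(BJ)/def2-SVP to M06-2X/def2-TZVP//B3LYP-D3(BJ)/def2-SVP the barrier, counted from the separated molecules, rises by 6.3 kcal/mol; both barriers are in electronic energy in the gas phase.

One level is left, with a functional of its own. Its climb is a barrier of 14.8 kcal/mol above the separated molecules, in electronic energy at ωB97X-D/6-311+G(d,p)//B3LYP-D3(BJ)/def2-SVP in the gas phase. The step as a whole has a reaction energy of -47.5 kcal/mol between the separate, relaxed molecules of the two sides, in electronic energy at ωB97X-D/6-311+G(d,p)//B3LYP-D3(BJ)/def2-SVP in the gas phase. From B3LYP-D3(BJ)/def2-SVP to ωB97X-D/6-311+G(d,p)//B3LYP-D3(BJ)/def2-SVP the barrier, counted from the separated molecules, rises by 6.0 kcal/mol; both barriers are in electronic energy in the gas phase.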